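For the step `O=[c:1]1[o:7][n:6][c:8](-[c:3]2ccc(-c3cccc(C(F)(F)F)c3)s2)[o:4]1>>O=[C:1]=[O:7].FC(F)(F)c1cccc(-c2cc[c:3]([N:6]=[C:8]=[O:4])s2)c1`, how high is the barrier, and how much does the number differ from one level of theory to another?

Start with the bonds. C3-N6 forms, and C3-C8, N6-O7 and C1-O4 break. That makes one bond made and three broken. Now read the reactant. C1, O7, N6, C8 and O4 make up a ring of five atoms, and C1 also carries an oxygen outside that ring. C3, a carbon of the sulfur ring, stands on C8 in the reactant and on N6 in the product. C1 departs with O7 and the outer oxygen as carbon dioxide, `O=[C:1]=[O:7]`, while N6, C8 and O4 stay with the sulfur ring in the isocyanate, `[O:4]=[C:8]=[N:6][c:3]1ccc(-c2cccc(C(F)(F)F)c2)s1`. C8-O4 rises to a double bond, and so does O7-C1. The step drawn here, read from left to right, is a loss of carbon dioxide from a dioxazolone to an isocyanate (the Lossen type).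

The saddle point and the minima on both sides were optimised at B3LYP-D3(BJ)/def2-SVP in the gas phase, and every other level here is a single point on those structures. How high does the saddle point lie at the level of the geometry? What do the single points give for it? And how far does each stand from that first value?

Unless the sentence names something else, read every energy as electronic energy at B3LYP-D3(BJ)/def2-SVP in the gas phase and every barrier as measured from the reactant at its lowest located minimum. The path from the ring to the two products passes over a barrier of 40.6 kcal/mol in electronic energy above the reactant at its lowest located minimum at B3LYP-D3(BJ)/def2-SVP in the gas phase. The first single point returns a barrier of 39.8 kcal/mol in electronic energy above the reactant at its lowest located minimum at B3LYP/6-31G(d)//B3LYP-D3(BJ)/def2-SVP in the gas phase. The second carries a barrier of 41.0 kcal/mol in electronic energy above the reactant at its lowest located minimum at B3LYP/def2-SVP//B3LYP-D3(BJ)/def2-SVP in the gas phase. The third yields a barrier of 44.1 kcal/mol in electronic energy above the reactant at its lowest located minimum at ωB97M-V/def2-TZVP//B3LYP-D3(BJ)/def2-SVP in the gas phase.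

Now the other end of the step, the two products. The step as drawn comes out with a reaction energy of -39.6 kcal/mol in electronic energy between the separate, relaxed molecules of the two sides at B3LYP-D3(BJ)/def2-SVP in the gas phase. The first single point returns a reaction energy of -37.6 kcal/mol in electronic energy between the separate, relaxed molecules of the two sides at B3LYP/6-31G(d)//B3LYP-D3(BJ)/def2-SVP in the gas phase. The second carries a reaction energy of -43.1 kcal/mol in electronic energy between the separate, relaxed molecules of the two sides at B3LYP/def2-SVP//B3LYP-D3(BJ)/def2-SVP in the gas phase. The third yields a reaction energy of -36.0 kcal/mol in electronic energy between the separate, relaxed molecules of the two sides at ωB97M-V/def2-TZVP//B3LYP-D3(BJ)/def2-SVP in the gas phase.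

Now set each barrier beside the one from the level of the geometry. For the first single point, set against B3LYP-D3(BJ)/def2-SVP, B3LYP/6-31G(d)//B3LYP-D3(BJ)/def2-SVP moves the barrier, counted from the reactant at its lowest located minimum, by 0.8 kcal/mol: the two values count as about the same; both barriers are in electronic energy in the gas phase. For the second, set against B3LYP-D3(BJ)/def2-SVP, B3LYP/def2-SVP//B3LYP-D3(BJ)/def2-SVP moves the barrier, counted from the reactant at its lowest located minimum, by 0.4 kcal/mol: the two values count as about the same; both barriers are in electronic energy in the gas phase. For the third, set against B3LYP-D3(BJ)/def2-SVP, ωB97M-V/def2-TZVP//B3LYP-D3(BJ)/def2-SVP raises the barrier, counted from the reactant at its lowest located minimum, by 3.5 kcal/mol; both barriers are in electronic energy in the gas phase.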